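`C(C)#[C:6][C:2]([NH:5][c:1]1cc2/C(=C/c3[nH]c(CC)nc3C)C(=O)Nc2c[cH:3]1)=[O:7]`

On the carbonyl carbon C2 of `C(C)#[C:6][C:2]([NH:5][c:1]1cc2/C(=C/c3[nH]c(CC)nc3C)C(=O)Nc2c[cH:3]1)=[O:7]`, compound P, sits the alkyne carbon C6, and N5 carries H5 and C1 of a benzene ring fused to a lactam ring. In `c1(c[c:8]([NH:9][C:11]([c:13]2[nH]c([nH]c2-c2cc(OC)c(OC)c(OC)c2)=O)=[O:12])cc(c1)C)C`, compound Q, the carbonyl carbon C11 carries C13 of an imidazolone ring, whose neighbouring ring carbon holds a trimethoxyphenyl group, and N9 carries H9 and C8 of a dimethylphenyl ring. The two drawings share the core: a carbonyl carbon bonded to a nitrogen that holds a hydrogen and an aryl ring. They part at the carbonyl's carbon neighbour, an alkyne in one and a ring carbon in the other, and at the aryl group on nitrogen.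

The step, each time, is a turn about the carbon-nitrogen bond in an N-aryl amide. Each molecule passes from one minimum over a saddle point to a second minimum. Energies and coordinates rest on a neural network potential named OrbMol v2.

Take compound P first, and read everything against the carbonyl oxygen O7. In the starting form C1 of compound P stands on the side of O7, and in the final form H5 does. In the starting form the torsion angle O7-C2-N5-H5 of compound P is about 180°, at the top of the barrier 68°, in the final form about 5°. At the top of the barrier the torsion angle O7-C2-N5-C1 of compound P comes to -61°; it is about 0° in the starting form and about 175° in the final form. At the top of the barrier both groups on N5 of compound P lean toward O7, one on each face of the carbonyl plane. C2-N5 of compound P moves from 1.37 Å through 1.44 Å at the top of the barrier to 1.37 Å. In the starting form the sum of the three bond angles at N5 of compound P is 360°, at the top of the barrier about 340°, in the final form 359°. In the starting form C2-C6 of compound P is 1.46 Å, at the top of the barrier 1.45 Å, in the final form 1.46 Å. N5-C1 of compound P turns as well on the way. The departure from flat about N5-C1 of compound P is about 5° in the starting form, about 35° at the top of the barrier and about 60° in the final form. Now the energies. Barriers count from the first minimum, in gas-phase electronic energy. The turn costs a 17.3 kcal/mol barrier for compound P. A single starting conformer stands behind each barrier. The second minimum of compound P sits 1.1 kcal/mol above the first, with a return barrier of compound P of 16.2 kcal/mol. The potential approximates ωB97M-V with def2-TZVPD.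

Compound Q reads the same way, with O12 as the reference atom. In the starting form C8 of compound Q stands on the side of O12, and in the final form H9 does. C11-N9 of compound Q moves from 1.37 Å through 1.45 Å at the top of the barrier to 1.38 Å. A turn about C13-C11 of compound Q comes with the motion, and a turn about N9-C8 of compound Q comes with the motion. The energy profile gives a climb of 10.9 kcal/mol to the saddle point for compound Q. The end of compound Q lies 1.7 kcal/mol above the start. Each molecule has a single computed saddle point here, and others may exist.

Now set the two climbs side by side. Compound P has the higher barrier, 6.4 kcal/mol above that of compound Q. Keep the drawings in view here: an alkyne on one carbonyl, an imidazolone ring on the other, and a separate aryl ring on each nitrogen. These are different molecules, so a gap in barrier need not come from the axis alone.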